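The forecaster could see the reaction as drawn, `C1CN(CCn2c(=O)c([c:3]([CH:4]=[CH2:7])c(C)n2)N)CCN1c1ccc(cc1)C.C[C:9](C)C>>C1CN(CCN1c1ccc(C)cc1)CCn1c(=O)c([c:3]([CH:4][CH2:7][C:9](C)(C)C)c(n1)C)N`, together with the bonds that change, the level, the medium and the question asked. It could see no number from the calculation. What happens here is an attack of a carbon radical on the methylene end of a vinyl arene. The substrate carries its vinyl group, C4 and C7, on C3 of a six-membered ring with two adjacent nitrogens. A methyl group and an amino group flank C3, and a carbonyl group stands on the ring carbon next to the amino-bearing one. The nitrogen beside that carbonyl carbon bears a two-carbon chain, which runs to a second six-membered ring with two nitrogens and a methylphenyl group. In the product, C7-C9 forms and C7-C4 turns into a single bond, and C4 carries the unpaired electron.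

The forecaster reasoned that a sigma bond replacing a pi bond would make the step clearly exothermic. It expected an early transition state with a long forming bond. The forecaster thought the tert-butyl radical should be strongly nucleophilic. It expected the ring to help charge transfer into the vinyl group, and it expected the amino group to offset part of that help. The forecaster assumed that the groups beside C3 would twist the vinyl group out of the ring plane, and that this would weaken conjugation. It reasoned that dispersion would hold the radical against the large substrate before reaction, and that part of this attraction would be lost at the addition geometry. That loss should raise the apparent barrier.

The neural network potential OrbMol v2 provided both geometries and energies. Barriers count from the two partners' complex, in gas-phase electronic energy. The step has a barrier of 6.4 kcal/mol. The blind guess of 7.0 kcal/mol for the barrier was 0.6 kcal/mol too high. For the step as a whole the computation returns a reaction energy of -27.3 kcal/mol, from one end of the path to the other. A single conformer and arrangement of the partners was followed, and a lower one is not ruled out.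

The geometry comes next, with the three bonds around the reacting carbons. Across the vinyl group the optimised structures have C7-C4 measuring 1.33 Å at the path's start, C7-C4 measuring 1.35 Å at the transition state and C7-C4 measuring 1.49 Å in the path's last minimum. The bond between the vinyl group and the ring has a C4-C3 length of 1.47 Å at the reactant end of the path, C4-C3 measuring 1.46 Å at the transition state and C4-C3 measuring 1.39 Å at the path's product end. The new bond appears with C7-C9 of length 1.55 Å at the end of the path and C7-C9 measuring 2.31 Å at the saddle point. The guess of 2.33 Å for C7-C9 was 0.02 Å too long. The potential approximates ωB97M-V with def2-TZVPD.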